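Take the bonds that have to be made and broken in `Clc1cccc(-c2cc[n:5][c:2]([N:4]=[N+:3]=[N-:1])c2)c1>>Clc1cccc(-c2cc[n:5]3[n:1][n:3][n:4][c:2]3c2)c1`: N5-N1 forms, and C2-N4, N4-N3 and N3-N1 change their order. Does any bond break outright? None does, as you can see from the drawing. Look at what the structures give you. The ring nitrogen N5 is bonded to C2, and the chain on C2 runs N4, N3, N1, with a formal plus charge on N3 and a formal minus charge on N1. Close N5-N1 and you have a five-membered ring of C2, N4, N3, N1 and N5, fused to the six-membered ring. The chlorophenyl group carries none of these bonds.

As drawn, from left to right, this step is an azide-tetrazole ring closure.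

The saddle point and the minima on both sides were optimised at B3LYP-D3(BJ)/def2-SVP. Every other level here is a single point on those geometries. So what do you want to know? How high is the barrier at each level, and on which side of zero does the energy of the step come out?

For the energies, the level is B3LYP-D3(BJ)/def2-SVP in the gas phase and the energies are given in electronic energy, unless something else is named; a barrier is counted from the reactant at its lowest located minimum. Start where the geometries were found: the calculation gives a 20.7 kcal/mol barrier in electronic energy above the reactant at its lowest located minimum at B3LYP-D3(BJ)/def2-SVP in the gas phase. The first single point comes to a 22.6 kcal/mol barrier in electronic energy above the reactant at its lowest located minimum at M06-2X/6-311+G(d,p)//B3LYP-D3(BJ)/def2-SVP in the gas phase. The second one yields a 21.1 kcal/mol barrier in electronic energy above the reactant at its lowest located minimum at ωB97X-D/6-311+G(d,p)//B3LYP-D3(BJ)/def2-SVP in the gas phase.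

Now the two ends of the step, the azide and the fused ring. Here you get a 1.5 kcal/mol reaction energy in electronic energy between the separate, relaxed molecules of the two sides at B3LYP-D3(BJ)/def2-SVP in the gas phase. Next comes a -2.1 kcal/mol reaction energy in electronic energy between the separate, relaxed molecules of the two sides at M06-2X/6-311+G(d,p)//B3LYP-D3(BJ)/def2-SVP in the gas phase. The remaining entry is a -2.9 kcal/mol reaction energy in electronic energy between the separate, relaxed molecules of the two sides at ωB97X-D/6-311+G(d,p)//B3LYP-D3(BJ)/def2-SVP in the gas phase.

And the shifts of the barrier? Take them in the same order.

In electronic energy in the gas phase, the change from B3LYP-D3(BJ)/def2-SVP to M06-2X/6-311+G(d,p)//B3LYP-D3(BJ)/def2-SVP raises the barrier, counted from the reactant at its lowest located minimum, by 2.0 kcal/mol.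

In electronic energy in the gas phase, the change from B3LYP-D3(BJ)/def2-SVP to ωB97X-D/6-311+G(d,p)//B3LYP-D3(BJ)/def2-SVP moves the barrier, counted from the reactant at its lowest located minimum, by 0.4 kcal/mol, which counts as about the same.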